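Which bonds have to be made and broken in `C1CC1[N+:7](=[CH2:3])[O-:6].C[N:1]=[CH2:4]>>C[N:1]1[CH2:3][N:7](C2CC2)[O:6][CH2:4]1`? C3-N1 forms, O6-C4 forms, C3-N7 drops to a single bond and N1-C4 drops to a single bond.

As drawn, from left to right, this step is a 1,3-dipolar cycloaddition of a nitrone to an imine.

What does the left side hold? `[CH2:3]=[N+:7]([O-:6])C1CC1` is the nitrone: N7 bears the formal positive charge and a cyclopropyl group, O6 bears the formal negative charge, and the methylene end C3 is double-bonded to N7.

Its partner `[CH2:4]=[N:1]C` is the imine: N1 bears a methyl group and is double-bonded to the methylene carbon C4.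

Is any bond gone altogether? None is drawn as gone.

What does the right side hold? `C[N:1]1[CH2:4][O:6][N:7](C2CC2)[CH2:3]1` is one neutral molecule, a five-membered ring running from N1 through C3, N7, O6 and C4 back to N1.

All energies are electronic energies in the gas phase; reaction energies are differences between the separate, relaxed molecules of the two sides; both levels are run on one set of geometries, from B3LYP-D3(BJ)/def2-SVP. For this step the calculation gives a reaction energy of -18.0 kcal/mol at B3LYP/def2-SVP and of -23.1 kcal/mol at B3LYP-D3(BJ)/def2-SVP; the shift is -5.1 kcal/mol. In this class, with 73 steps counted, the shift has a median of -7.5 kcal/mol, eight of ten from -8.5 kcal/mol to -6.2 kcal/mol; among those counted, this step lies over that span. For a further step of this class, the estimate of the reaction energy at B3LYP-D3(BJ)/def2-SVP is the value at B3LYP/def2-SVP less 7.5 kcal/mol, allowing 1.3 kcal/mol, that span's farthest reach from its median; it is the shift's spread that the margin measures: how near either level comes to the true value is another matter. Applied to this step, the rule turns -18.0 kcal/mol into -25.5 kcal/mol (less 7.5 kcal/mol), where B3LYP-D3(BJ)/def2-SVP gives -23.1 kcal/mol; the difference, 2.4 kcal/mol, is outside the margin.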